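`FC(F)/[CH:5]=[CH:3]\[CH2:4][O:6][CH:9]=[CH2:1]`

Six atoms carry everything that changes here: C1, C9, O6, C4, C3 and C5, in that order along the chain of `FC(F)/[CH:5]=[CH:3]\[CH2:4][O:6][CH:9]=[CH2:1]`. The chain is open in the drawn reactant; C1 is the methylene end of the vinyl ether and C5 is the alkene carbon that bears the difluoromethyl group. Reading across to `FC(F)[C@H:5]([CH2:1][CH:9]=[O:6])[CH:3]=[CH2:4]`: C1-C5 forms and O6-C4 breaks. Around them the drawn multiple bonds move over by one place. C9-O6 rises to a double bond, which gives the aldehyde; C4-C3 rises to a double bond, which gives the new terminal vinyl group. C1-C9 drops to a single bond and C3-C5 drops to a single bond. C5 ends up as a stereocentre holding the difluoromethyl group, the vinyl group and the chain to the aldehyde. At the saddle point the reacting atoms form a ring of six, and its shape is a chair.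

Note to self on how the energies were obtained: the saddle point and the minima on both sides were optimised at B3LYP-D3(BJ)/def2-SVP, and every other level is a single point on those structures.

Questions to keep open. How high is the barrier at the level of the geometries? What do the other levels give for it? Which way, and by how much, does each one differ from the geometry's own level?

Convention before any number: what follows is electronic energy at B3LYP-D3(BJ)/def2-SVP in the gas phase wherever nothing else is named, with each barrier counted from the reactant at its lowest located minimum. For the climb from the allyl vinyl ether to the chair, the barrier in electronic energy above the reactant at its lowest located minimum in the gas phase, always with the saddle point and the minima on both sides as optimised at B3LYP-D3(BJ)/def2-SVP, comes to 28.4 kcal/mol at B3LYP-D3(BJ)/def2-SVP, 29.7 kcal/mol at B3LYP/6-31G(d), 26.0 kcal/mol at B3LYP-D3(BJ)/6-31G(d), 27.6 kcal/mol at B3LYP-D3(BJ)/def2-TZVP, 33.7 kcal/mol at M06-2X/def2-TZVP and 30.1 kcal/mol at PBE0-D3(BJ)/def2-TZVP.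

Reaction energies next, kept apart from the barriers. The geometry's own level yields a -20.1 kcal/mol reaction energy in electronic energy between the separate, relaxed molecules of the two sides at B3LYP-D3(BJ)/def2-SVP in the gas phase. With the triple-zeta basis the same functional has a -18.6 kcal/mol reaction energy in electronic energy between the separate, relaxed molecules of the two sides at B3LYP-D3(BJ)/def2-TZVP//B3LYP-D3(BJ)/def2-SVP in the gas phase.

Now the shifts against the geometry's own level, in the order used above. To start, in electronic energy in the gas phase, the change from B3LYP-D3(BJ)/def2-SVP to B3LYP/6-31G(d)//B3LYP-D3(BJ)/def2-SVP raises the barrier, counted from the reactant at its lowest located minimum, by 1.4 kcal/mol. With the dispersion term kept, in electronic energy in the gas phase, the change from B3LYP-D3(BJ)/def2-SVP to B3LYP-D3(BJ)/6-31G(d)//B3LYP-D3(BJ)/def2-SVP lowers the barrier, counted from the reactant at its lowest located minimum, by 2.3 kcal/mol. Next, in electronic energy in the gas phase, the change from B3LYP-D3(BJ)/def2-SVP to B3LYP-D3(BJ)/def2-TZVP//B3LYP-D3(BJ)/def2-SVP moves the barrier, counted from the reactant at its lowest located minimum, by 0.7 kcal/mol, which counts as about the same. Then, in electronic energy in the gas phase, the change from B3LYP-D3(BJ)/def2-SVP to M06-2X/def2-TZVP//B3LYP-D3(BJ)/def2-SVP raises the barrier, counted from the reactant at its lowest located minimum, by 5.3 kcal/mol. And to finish, in electronic energy in the gas phase, the change from B3LYP-D3(BJ)/def2-SVP to PBE0-D3(BJ)/def2-TZVP//B3LYP-D3(BJ)/def2-SVP raises the barrier, counted from the reactant at its lowest located minimum, by 1.7 kcal/mol.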